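What joins what in this step, and what can I carry over to a further step of the same class?

Read the groups at the reacting atoms off the drawing: `C[C:7]#[N+:3][CH2-:8].C[C:5]#[C:1]c1ccccn1>>C[C:7]1=[N:3][CH2:8][C:1](c2ccccn2)=[C:5]1C`.

As drawn, from left to right, this step is a 1,3-dipolar cycloaddition of a nitrile ylide to an alkyne.

On the left stand two molecules. In the nitrile ylide, a methyl group sits on C7, and C7 is triply bonded to N3, which bears the formal positive charge; N3 is joined to C8, a methylene end with the formal negative charge. In the alkyne, C5 and C1 are the two carbons of the triple bond: C5 carries a methyl group, and C1 carries a pyridine ring through the ring carbon next to the pyridine nitrogen.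

On the right stands one neutral molecule, whose new ring has five members, four carbons and one nitrogen. Two new bonds stand in it: C7-C5 forms between the two methyl-bearing carbons, and C8-C1 forms between the methylene end and the pyridine-bearing carbon. No drawn bond breaks. C5-C1, a triple bond in the alkyne, is a double bond in the product, and the carbon-nitrogen triple bond of the ylide is a double bond there too. Both formal charges are gone.

By reaction energy is meant the difference between the separate, relaxed molecules of the two sides; the comparison is of electronic energies in the gas phase; only the level of the energy changes: the geometries are those of B3LYP-D3(BJ)/def2-SVP.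

This step's reaction energy is -92.5 kcal/mol at M06-2X/def2-TZVP and -97.5 kcal/mol at ωB97M-V/def2-TZVP; that is a shift of -5.0 kcal/mol.

For this class (296 counted steps), shifts run from -5.7 kcal/mol to -4.2 kcal/mol in eight cases of ten, with a median of -4.8 kcal/mol; among those counted, this step lies inside that span.

As to a further step of the class, its reaction energy at M06-2X/def2-TZVP less 4.8 kcal/mol stands for the one at ωB97M-V/def2-TZVP, with a margin of 0.9 kcal/mol, as far as that span reaches from the median; the margin is on the shift between the two levels alone, not on how accurate either level is.

This step by the rule: -92.5 kcal/mol less 4.8 kcal/mol comes to -97.3 kcal/mol; the calculation at ωB97M-V/def2-TZVP has -97.5 kcal/mol, a gap of 0.2 kcal/mol, inside the margin.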